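`[CH:6]#[N+:1][CH2-:3].FC[C:5]#[CH:7]`

Two bonds to make and none to break outright: C6-C7 and C3-C5 in `[CH:6]#[N+:1][CH2-:3].FC[C:5]#[CH:7]>>FC[C:5]1=[CH:7][CH:6]=[N:1][CH2:3]1`. As drawn, from left to right, this step is a 1,3-dipolar cycloaddition of a nitrile ylide to an alkyne. On the left stands the ylide `[CH:6]#[N+:1][CH2-:3]`: C6 carries one hydrogen and is triply bonded to N1, N1 bears the formal plus charge and a single bond to C3, and C3 is a methylene end with the formal minus charge. Its partner `[CH:7]#[C:5]CF` is a terminal alkyne: C7 carries one hydrogen, C5 carries the fluoromethyl group, and C7-C5 is the triple bond. On the right stands `FC[C:5]1=[CH:7][CH:6]=[N:1][CH2:3]1`, a neutral five-membered ring with one nitrogen. C6-C7 forms between the two hydrogen-bearing carbons. C3-C5 closes the ring, joining the methylene end to the carbon with the fluoromethyl group. C7-C5 is drawn double in the ring, and the carbon-nitrogen triple bond of the ylide is drawn double to C6. The formal charges on N1 and C3 are gone. The two levels differ in how the energy is computed, not in the structures: the geometries are those of B3LYP-D3(BJ)/def2-SVP; the comparison is of electronic energies in the gas phase; each reaction energy is taken between the separate, relaxed molecules of the two sides. This step's reaction energy is -90.1 kcal/mol at B3LYP/def2-SVP and -95.0 kcal/mol at B3LYP-D3(BJ)/def2-SVP: a shift of -4.9 kcal/mol. For this class (296 counted steps), the same change of level shifts the reaction energy by -7.3 kcal/mol in the median, by -9.4 kcal/mol to -5.8 kcal/mol in eight of ten; this step is among those counted and lies over that span. On a further step of the class, the class's rule gives that step's reaction energy at B3LYP-D3(BJ)/def2-SVP as the one at B3LYP/def2-SVP less 7.3 kcal/mol, allowing 2.1 kcal/mol (how far that span reaches from its median); what the margin covers is the shift's spread among the counted steps, not the error of either level. Applied to this step, the rule turns -90.1 kcal/mol into -97.4 kcal/mol (less 7.3 kcal/mol); at B3LYP-D3(BJ)/def2-SVP the calculation gives -95.0 kcal/mol; the difference, 2.4 kcal/mol, is outside the margin.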